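Here are the two reactions as drawn, the pentafluoroethyl member and then the hydrogen member: `FC(F)(F)C(F)(F)[C@@H]1C[C@@H:7]2[CH:9]=[N:5][C@H:6]1[N:2]=[N:8]2>>FC(F)(F)C(F)(F)[C@@H]1C[CH:7]=[CH:9][N:5]=[CH:6]1.[N:8]#[N:2]` and `C1C[C@H:6]2[N:2]=[N:8][C@@H:7]1[CH:9]=[N:5]2>>C1C[CH:6]=[N:5][CH:9]=[CH:7]1.[N:8]#[N:2]`. One class holds both reactions shown: taken from left to right as drawn, either one is a retro-Diels-Alder loss of dinitrogen from the bridged adduct of an azine and an alkene or allene.

The labelled atoms are the same in the pentafluoroethyl member and the hydrogen member, and so is what happens to their bonds. On the left-hand side of each stands one bridged molecule with two bridgehead carbons, C6 and C7. Three bridges of two atoms each join them: N2 and N8, doubly bonded to each other; N5 and C9, also doubly bonded; and two saturated carbons, a ring carbon attached to C6 and a methylene attached to C7. On the right-hand side stand two molecules: dinitrogen, made of N2 and N8, and a six-membered ring with N5 as its one nitrogen.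

C7-N8 breaks and N2-C6 breaks. N8-N2 is double on the left and triple on the right. C7-C9 rises to a double bond, C6-N5 rises to a double bond, and N5-C9 drops to a single bond. Every bond on the right joins atoms already bonded on the left.

The one changed group sits on the saturated ring carbon attached to C6: the pentafluoroethyl member has a pentafluoroethyl group there, and the hydrogen member has a hydrogen atom. On the left-hand side that places the group next to C6, with the methylene between its carbon and C7. On the right-hand side its carbon is again attached to C6, which is doubly bonded to N5.

The four reaction energies are computed at B3LYP-D3(BJ)/def2-SVP for the gas phase; lower means further towards the negative; at 1.0 kcal/mol or less apart, two reaction energies are too close to call; right-hand side less left-hand side, taken between the separate, relaxed molecules of the two sides: that is either member's reaction energy; the structures of reactants and products were optimised once, at B3LYP-D3(BJ)/def2-SVP, and their harmonic frequencies come from that level too; free energy is meant at 298.15 K, with each molecule as an ideal gas at 1 atm; one molecule ends as two in both reactions: translation and rotation are gained at the cost of vibration, a gain of entropy that the free energy counts and the electronic energy does not.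

For the reaction energy in electronic energy the calculation returns -31.1 kcal/mol for the pentafluoroethyl member and -30.2 kcal/mol for the hydrogen member; neither is named as the lower, since 0.9 kcal/mol is too close to call.

The pentafluoroethyl member's reaction energy in free energy amounts to -46.7 kcal/mol, the hydrogen member's to -45.6 kcal/mol: the pentafluoroethyl member is lower in reaction energy by 1.1 kcal/mol.

The hydrogen member's reaction energy less the pentafluoroethyl member's equals the energy of an exchange on paper, in which the hydrogen member's reaction runs forwards and the pentafluoroethyl member's backwards.

The shifts from electronic energy to free energy are -15.6 kcal/mol (the pentafluoroethyl member) and -15.4 kcal/mol (the hydrogen member): the difference goes from +0.9 kcal/mol to +1.1 kcal/mol, a change of 0.2 kcal/mol.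

Within the class (416 counted pairs from 385 reactions), the median shift of a reaction energy is 15.3 kcal/mol in size, the median change of a difference 0.2 kcal/mol; eight in ten differences change by 0.4 kcal/mol or less; for the 191 pairs that can be ranked in electronic energy, the ranking in free energy is the same in 174, reversed in none and too close to call in 17; the pairs counted for the class include this pair.

If a pair is a new one of this class, estimate the difference in free energy by the one in electronic energy; eight times out of ten the two lie within 0.4 kcal/mol; the lower member stays the lower in 174 of 191 pairs that can be ranked; single reaction energies are shifted at least twice as much, 15.3 kcal/mol against 0.2 kcal/mol in the median; what is measured is the change of the kind of energy, not the error of the harmonic treatment.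

This pair: a change of 0.2 kcal/mol in the difference, within the 0.4 kcal/mol that covers eight pairs in ten; and a ranking is possible in free energy (the pentafluoroethyl member lower) but not in electronic energy.

How often such an estimate holds was counted on some computed cases of the class; for further cases it may hold less often.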